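`CC(C)(C)[N+:4](=[CH2:2])[O-:7].FC(F)(F)[CH:3]=[CH2:5]`

How do these two molecules become one ring, bond by bond?

Good question, and the place to begin is the list of bonds. Two have to be made, C2-C3 and O7-C5, in the reaction as drawn: `CC(C)(C)[N+:4](=[CH2:2])[O-:7].FC(F)(F)[CH:3]=[CH2:5]>>CC(C)(C)[N:4]1[CH2:2][C@H:3](C(F)(F)F)[CH2:5][O:7]1`.

Take the molecule on the left, `CC(C)(C)[N+:4](=[CH2:2])[O-:7]`. C2 is a methylene carbon joined by a double bond to N4. N4 carries the tert-butyl group and a formal positive charge, and O7, bonded to N4, carries the formal negative charge. The other molecule, `FC(F)(F)[CH:3]=[CH2:5]`, has a double bond between C3 and C5; C3 bears the trifluoromethyl group and C5 is a methylene end.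

Set beside them the product, `CC(C)(C)[N:4]1[CH2:2][C@H:3](C(F)(F)F)[CH2:5][O:7]1`. There N4, C2, C3, C5 and O7 make up a five-membered ring. C2 and O7 are both bonded to N4, so the three atoms C2, N4 and O7 supply one side of the ring, and C3 and C5 supply the other. C2-N4 drops to a single bond, and C3-C5 drops to a single bond.

The step drawn here, read from left to right, is a 1,3-dipolar cycloaddition of a nitrone to an alkene.

The transition state on this path is endo, and in it the reacting atoms form a ring of five atoms. That leaves two things to find out: the place of the transition state along the path, and the order in which C2-C3 and O7-C5 change.

We need two conventions for the walk along the path. The setting, unless another is named: electronic energy, B3LYP-D3(BJ)/def2-SVP, the gas phase, with a barrier measured from the complex of the two partners. By bond order is meant the Wiberg bond order in the IAO basis.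

Now watch C2 with C3 and O7 with C5; in the calculation, the point at 1% of the stretch of the path in which the bonds change has an electronic energy at B3LYP-D3(BJ)/def2-SVP in the gas phase of 3.4 kcal/mol above the complex of the two partners, with 2.75 Å for C2-C3 (bond order 0.06), 2.48 Å for O7-C5 (0.09).

Where does the transition state lie? The transition state lies at 52% of the stretch of the path in which the bonds change.

Return to the same atoms, C2 with C3 and O7 with C5, at that place: the point at 52% of the stretch of the path in which the bonds change has an electronic energy at B3LYP-D3(BJ)/def2-SVP in the gas phase of 12.8 kcal/mol above the complex of the two partners, with 2.15 Å for C2-C3 (bond order 0.41), 2.00 Å for O7-C5 (0.43). The climb to this summit comes out as a 12.8 kcal/mol barrier at B3LYP-D3(BJ)/def2-SVP in the gas phase, in electronic energy, above the complex of the two partners. Beside it stands a 16.0 kcal/mol barrier at ωB97M-V/def2-TZVP//B3LYP-D3(BJ)/def2-SVP in the gas phase, in electronic energy, above the complex of the two partners.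

How far have the forming bonds come at the transition state? At the transition state the two forming bonds stand, on average, at 41% of their change in bond order; under 40% counts as early and over 60% as late, so it is central; the per cent of the stretch measures something else, the place on the way.

Do C2-C3 and O7-C5 change together, or one after the other? Along the path O7-C5 and C2-C3 change together.

At what place along the stretch is each of them half changed? C2-C3 is half changed at 59% of the stretch of the path in which the bonds change, and O7-C5 is half changed at 58% of that stretch. The path runs in one stage.

From the point at 52% of the stretch of the path in which the bonds change, the energy has 34.9 kcal/mol yet to fall to the minimum at the product end of the path. The step as drawn carries a -22.1 kcal/mol reaction energy at B3LYP-D3(BJ)/def2-SVP in the gas phase, in electronic energy, between the minima at the two ends of the path.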